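Student: How high is the barrier for closing this carbonyl oxide to its three-membered ring, and how close did a forecast from the structures alone come?

Let us begin with what the forecaster could see. It had the two drawn structures, `CN(C)C/[C:7](C)=[O+:9]\[O-:4]` and `CN(C)C[C:7]1(C)[O:4][O:9]1`, the list of bonds that change, and the method and medium of the calculation. It saw no energy, no distance and no bond order. From the drawings anyone can read the following. C7 carries a methyl group and a dimethylaminomethyl arm, and it is doubly bonded to O9, which bears a formal positive charge. O9 is in turn bonded to O4, which bears the formal negative charge. In the product C7-O4 forms, and a ring of three atoms results, made of C7, O4 and O9. C7-O9 drops to a single bond.

Now the reasoning. The forecaster reasoned that both groups on C7 would lend the carbon some electron density, and that this would steady the reactant. It reasoned that the barrier should therefore stand a touch above that of an unsubstituted parent. The amine nitrogen was thought to be a spectator in the bond formation. The forecaster argued that the bending of the three-atom chain would disturb its delocalized electrons before the new bond could pay anything back, so that a real barrier should remain. For the geometry, the forecaster pictured the forming bond about midway between the nonbonded separation of the reactant and the product value. The forecaster concluded that the transition state would be central along the path.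

Next, the calculation itself. On the course of the reaction, the path has a single stage, and the saddle point has a single imaginary frequency of 431i cm-1. The calculation gives a C7-O4 distance of 1.99 Å at the transition state, and the closed ring has a C7-O4 distance of 1.40 Å at the product end of the path. A word on definitions: by bond order is meant the Wiberg bond order in the IAO basis, by charge the IAO charge, at B3LYP-D3(BJ)/def2-SVP. The saddle point shows a C7-O4 bond order of 0.37 at the transition state and a C7-O9 bond order of 1.31. Measured along the way to the product, C7-O4 has covered 12% of the way to its product bond order.

For the energies a convention is needed: energies are given in electronic energy at ωB97M-V/def2-TZVP//B3LYP-D3(BJ)/def2-SVP in the gas phase, unless something else is named, and a barrier is counted from the minimum at the reactant end of the path. The calculation gives a barrier of 19.5 kcal/mol in electronic energy above the minimum at the reactant end of the path at ωB97M-V/def2-TZVP//B3LYP-D3(BJ)/def2-SVP in the gas phase. For the whole step it gives a reaction energy of -24.2 kcal/mol in electronic energy between the minima at the two ends of the path at ωB97M-V/def2-TZVP//B3LYP-D3(BJ)/def2-SVP in the gas phase.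

Now the verdicts, item by item. On the barrier: the blind forecast of 17.0 kcal/mol for the barrier in electronic energy above the minimum at the reactant end of the path at ωB97M-V/def2-TZVP//B3LYP-D3(BJ)/def2-SVP in the gas phase came out 2.5 kcal/mol too low. On the length of the new bond: the blind forecast of 1.97 Å for C7-O4 at the transition state came out 0.02 Å too short, which counts as a hit. On the position of the saddle point: the blind forecast that the transition state would be central does not hold: the transition state is early.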